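`C(N1c2[cH:2][c:4]([c:3](cc2C(CC1=O)(C)C)[CH3:6])-[c:8]1[c:5](cc(/C=C/C(O)=O)c[cH:7]1)OC(F)(F)F)C`
`S(Nc1sncn1)(=O)(=O)c1ccc(c(c1)C#N)O[c:11]1[c:15](-[c:9]2[cH:16]n[nH][c:13]2[CH3:14])[cH:12]c(Cl)c(F)c1`

A: The moving part in each case is a single bond between aromatic rings: C4-C8 in `C(N1c2[cH:2][c:4]([c:3](cc2C(CC1=O)(C)C)[CH3:6])-[c:8]1[c:5](cc(/C=C/C(O)=O)c[cH:7]1)OC(F)(F)F)C`, molecule A, and C9-C15 in `S(Nc1sncn1)(=O)(=O)c1ccc(c(c1)C#N)O[c:11]1[c:15](-[c:9]2[cH:16]n[nH][c:13]2[CH3:14])[cH:12]c(Cl)c(F)c1`, molecule B.
B: And the step we follow?
A: The step, each time, is a turn about the bond between two aromatic rings, by way of the flat form.
B: Where do the numbers come from?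
A: Both energies and geometries were produced by OrbMol v2 (a neural network potential).
B: Good. What flanks the axis in molecule A?
A: Of the four atoms beside the axis of molecule A, C3 bears a methyl group, C2 bears a hydrogen, C5 bears an ether oxygen and C7 bears a hydrogen. Both rings there are benzene rings. The ring holding C4 is fused to a lactam ring with an ethyl group on nitrogen and a carbon carrying a pair of methyl groups, and the ether oxygen on C5 carries a trifluoromethyl group.
B: Of the four atoms beside the axis of molecule B, C16 bears a hydrogen, C13 bears a methyl group, C12 bears a hydrogen and C11 bears an ether oxygen. Here C9 belongs to a pyrazole ring and C15 to a benzene ring with chlorine and fluorine further out, and the ether oxygen on C11 carries a benzene ring with a cyano group.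
A: The same set of neighbours, then. The difference at the axis is the ring on the methyl side: pyrazole in place of benzene.
B: Which atoms meet on the way through?
A: In the flat form of molecule A C3 lines up with C7, and C2 with C5. Going through the plane brings C13 of molecule B past C12 and C16 past C11.
B: And the angles along the path?
A: The angle between the two ring planes of molecule A goes from about 60° in the first minimum to 3° in the transition state and to about 75° in the second minimum. The twist of one ring against the other of molecule B is about 70° in the first minimum, 16° in the transition state and about 45° in the second minimum.
B: Which contacts stand out at the top?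
A: On the edge where C3 of molecule A faces C7, the closest contact at the transition state is H6···H7 at 1.90 Å. On the edge where C13 of molecule B faces C12, the closest contact at the transition state is H14···H12 at 2.16 Å.
B: Now the energies.
A: Values are gas-phase electronic energy, counted from the starting minimum. The path crosses a saddle point 13.3 kcal/mol above the start for molecule A, and the other path crosses a saddle point 8.1 kcal/mol above the start for molecule B. One starting conformer of each molecule was followed.
B: And the ends of each path?
A: The end minus the start of molecule A comes to 0.0 kcal/mol, and the two count as level. End minus start of molecule B is 0.4 kcal/mol, too little to call one the lower. Each molecule has a single located transition state here, and more may exist.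
B: What did the source of those energies learn from?
A: The potential was trained to match ωB97M-V with def2-TZVPD.
B: Set the barriers side by side.
A: The barrier of molecule A is 5.2 kcal/mol higher than that of molecule B.
B: Each drawing also has its own groups further out: an unsaturated acid chain in molecule A, a sulfonamide with a thiadiazole ring in molecule B.
A: These are different molecules, so a gap in barrier need not come from the axis alone.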